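`c1ccc(O/[CH:2]=[CH:1]/[O:5][CH2:6][C:4]#[CH:9])cc1>>c1ccc(O[C@@H:2]([CH:9]=[C:4]=[CH2:6])[CH:1]=[O:5])cc1`

`Cl/[CH:2]=[CH:1]/[O:5][CH2:6][C:4]#[CH:9]>>Cl[C@H:2]([CH:9]=[C:4]=[CH2:6])[CH:1]=[O:5]`

One class holds both reactions shown: taken from left to right as drawn, either one is a propargyl Claisen-type [3,3]-sigmatropic rearrangement to an allene.

The phenoxy member and the chloro member share one skeleton on the left-hand side: an open chain in which a double bond joins C2 to C1, C1 carries the ether oxygen O5, O5 is bonded to C6, and C6 is bonded to C4, which is joined by a triple bond to the terminal carbon C9. The right-hand side of both members is an aldehyde, with C1 and O5 as its carbonyl group, whose neighbouring carbon C2 bears an allene running from C9 through C4 to the methylene end C6. The bond C2-C9 is new on the right-hand side, and O5-C6 is gone. C1-O5 rises to a double bond and C2-C1 drops to a single bond. C6-C4 rises to a double bond, and C4-C9, drawn triple on the left, is drawn double on the right. The one group that is changed is the phenoxy group of the phenoxy member, bonded through its oxygen, which is a chlorine atom in the chloro member. On each side it stands directly on C2, an atom whose bonds change; the phenyl ring lies one oxygen further off.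

Right-hand side less left-hand side, taken between the reactant and the product, each at its lowest located minimum: that is either member's reaction energy; neither the kind of energy nor the medium changes: each number is an electronic reaction energy in the gas phase; reactants and products keep the structures optimised at B3LYP-D3(BJ)/def2-SVP, at whichever level their energy is computed; reaction energies are ranked with their signs, the more negative being the lower, and not ranked at 1.0 kcal/mol or less apart.

At B3LYP/def2-SVP the phenoxy member shows a reaction energy of -22.5 kcal/mol, the chloro member one of -24.6 kcal/mol: a difference of 2.1 kcal/mol, and the chloro member lies lower.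

At B3LYP-D3(BJ)/def2-SVP the reaction energy of the phenoxy member is -25.3 kcal/mol and that of the chloro member -25.7 kcal/mol; with a difference of 0.4 kcal/mol no lower member is named.

Subtracting the phenoxy member's reaction energy from the chloro member's gives the energy of a formal exchange: the chloro member's reaction forwards, the phenoxy member's backwards.

The shifts from B3LYP/def2-SVP to B3LYP-D3(BJ)/def2-SVP are -2.8 kcal/mol (the phenoxy member) and -1.1 kcal/mol (the chloro member); the difference between the two changes by 1.7 kcal/mol, from -2.1 kcal/mol to -0.4 kcal/mol.

From 54 reactions of this class 79 pairs were formed and counted: signs aside, the median is 1.9 kcal/mol for a reaction energy's shift and 0.8 kcal/mol for a difference's change, and 1.5 kcal/mol bounds the change in eight pairs out of ten; of 72 pairs with a lower member at B3LYP/def2-SVP, that member is still the lower at B3LYP-D3(BJ)/def2-SVP in 67, the other one in none, and the call is too close in 5; this pair is part of that count.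

On a further pair from this class, the difference at B3LYP/def2-SVP is kept as the estimate at B3LYP-D3(BJ)/def2-SVP, with 1.5 kcal/mol either way covering eight cases out of ten; of the 72 ranked pairs the ranking survives in 67; one reaction energy alone shifts by 1.9 kcal/mol in the median, at least double the 0.8 kcal/mol of a difference; the counts compare one setting with the other and give no verdict on either level.

In this pair the difference changes by 1.7 kcal/mol, outside the rule's 1.5 kcal/mol; the ranking that can be given at B3LYP/def2-SVP, with the chloro member lower, is too close to call at B3LYP-D3(BJ)/def2-SVP.

How often such an estimate holds was counted on some computed cases of the class; for further cases it may hold less often.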